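How far along its path does the saddle point of this step lie, and how does it stand among the steps of its class?

Let us begin at the reactant end of the path, before any bond has started to change. The labelled step runs from left to right as `C1COC([C:5]#[C:4][CH2:7][O:9][CH:6]=[CH2:8])O1>>C1COC([C:5]([CH2:8][CH:6]=[O:9])=[C:4]=[CH2:7])O1`.

As drawn, from left to right, this step is a propargyl Claisen-type [3,3]-sigmatropic rearrangement to an allene.

Take the reactant atom by atom. C8 is a terminal methylene carbon, doubly bonded to C6. C6 carries one hydrogen and is bonded to the ether oxygen O9. On its other side O9 is bonded to the methylene carbon C7. C7 is bonded to C4, and C4 is triply bonded to C5. The reacting atoms therefore make up one open chain, running C8, C6, O9, C7, C4, C5, and its two ends, C8 and C5, are still unconnected.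

Now for what these atoms bear. C5 carries a five-membered ring of three carbon atoms and two oxygen atoms, attached through the ring carbon that stands between the two oxygens. That ring is the one substituent on the chain. C4 bears no hydrogen, and C8, C6 and C7 bear hydrogens alone beyond their chain neighbours.

Next, the bonds. C8-C5 forms, and O9-C7 breaks. Those are the two bonds made and unmade outright, and the other four change order. C6-O9 rises to a double bond. C8-C6 drops to a single bond. C7-C4 rises to a double bond. C4-C5, a triple bond in the reactant, is a double bond in the product.

Read the product from the same atoms. C6 and O9 are now an aldehyde group, and C6 has kept its hydrogen. C8 is a methylene carbon linking C6 to C5. C5 still carries the five-membered ring and is doubly bonded to C4, which is doubly bonded to C7, now a terminal methylene carbon. C5, C4 and C7 are the allene.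

At the saddle point the reacting atoms form a ring of six atoms, running C5, C4, C7, O9, C6, C8 and back to C5.

A bond's progress is the share made of its change in Wiberg bond order from end to end of the path; the energies, electronic, in the gas phase, at B3LYP-D3(BJ)/def2-SVP, count from the minimum at the reactant end of the path. The step has a barrier of 24.7 kcal/mol and a reaction energy of -27.3 kcal/mol. The saddle point in numbers: C8-C5 2.10 Å (bond order 0.38) and O9-C7 1.70 Å (bond order 0.60). The 120 steps of its class, computed alike, have a median of 38% for how far the two forming and breaking bonds have come at the saddle point, and eight of ten lie between 32% and 41%; here it is 38% on the mean: this step lies inside that span. Halved at the median of their reaction energies, -24.9 kcal/mol, these steps show a median of 37% at the saddle points of the more downhill half and of 40% in the other half: in this class the bonds have come less far at the saddle points of the more downhill steps; this step is of the more downhill half. The 87 classes computed alike, cut in three by their median reaction energies: in the most downhill third (-107.9 kcal/mol to -31.5 kcal/mol) the classes' saddle points lie at a median of 27%, in the middle third at 39%, in the third at the uphill end (-9.5 kcal/mol to +39.7 kcal/mol) at 51%; this step's class, at -24.9 kcal/mol, is of the middle third; for related steps textbooks know this direction, the more downhill the earlier the saddle point, as the Hammond postulate. On a next step of this step's class allow for 6 points to either side of the class's median: eight of ten or more of its steps lie within that; less far the more downhill that next step is.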